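In `CC(C)[NH:4][C:5](=O)[CH2:9]O>>CC(C)[N:4]=[C:5]=O.O[CH3:9]` the bond to make is C9-H4, and the bonds to break are N4-H4 and C9-C5. Sorted by what happens to the bonds, this step stands with steps that start from one molecule, from two public data sets, recomputed at one level, in which likewise a carbon-hydrogen bond forms, a carbon-carbon bond breaks, a hydrogen-nitrogen bond breaks and a carbon-nitrogen single bond becomes a double bond. The sorting looks at the changing bonds and at which of them share an atom, at nothing beyond in the molecule; the members hold up to 9 non-hydrogen atoms.

The starting material is a small secondary amide, the isopropyl amide of glycolic acid. N4 is the amide nitrogen: it carries the isopropyl group, the hydrogen H4 and the carbonyl carbon C5. C5 carries its carbonyl oxygen and, as its third neighbour, the methylene carbon C9. C9 bears a hydroxyl group and two hydrogens of its own. C5 stands between N4 and C9, and H4 has to pass from the nitrogen to that methylene carbon. At the saddle point N4, H4, C9 and C5 form a ring of four atoms.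

Two molecules come out of the one. N4-C5 rises to a double bond, and the nitrogen fragment is isopropyl isocyanate: N4 bears the isopropyl group and a double bond to C5, and C5 bears double bonds to N4 and to its oxygen. The other product is methanol, in which C9 bears the hydroxyl group and the former H4 as its third hydrogen.

The two barriers are taken from the minimum at the reactant end of the path; one level serves throughout, B3LYP-D3(BJ)/def2-SVP in the gas phase, for geometries and harmonic frequencies too; in this class one molecule passes through the saddle point. At absolute zero the vibrations still hold energy, the zero-point energy; its change up to the saddle point corrects the electronic barrier. This step's barrier: 85.4 kcal/mol in electronic energy, 80.3 kcal/mol with zero-point energy; the correction is -5.1 kcal/mol. -5.1 kcal/mol is the median correction over 163 of the class's steps, and -6.6 kcal/mol to -3.5 kcal/mol holds four in five of them; the step told here lies inside that range. With only the electronic barrier of a further step in hand: take off 5.1 kcal/mol, keep 1.6 kcal/mol as margin; at least four of five counted steps lay inside. Checked on this step itself: 80.3 kcal/mol from the rule, 80.3 kcal/mol from the calculation, a distance of 0.0 kcal/mol, inside the margin.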